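`[CH:7]#[N+:6][NH-:1].C[C:9](C1CC1)=[CH2:8]`

The bonds change within a ring of five atoms: N1, N6 and C7 from the small three-atom partner, C8 and C9 from the alkene. The first partner is `[CH:7]#[N+:6][NH-:1]`, a chain in which the terminal carbon C7 carries one hydrogen, the central N6 is drawn with a positive charge, and N1 carries one hydrogen and the negative charge. The second is `C[C:9](C1CC1)=[CH2:8]`, an alkene with a plain methylene end, C8, and a carbon C9 that bears both a methyl group and a cyclopropyl group. The product `C[C@@:9]1(C2CC2)[NH:1][N:6]=[CH:7][CH2:8]1` holds all five atoms in a ring as drawn.

Reading the two sides against each other gives the list of changes. C7-C8 forms, joining the carbon end of the chain to the methylene end of the alkene. N1-C9 forms, and this puts the nitrogen on the carbon that already has the methyl and cyclopropyl groups, so C9 ends up with four non-hydrogen neighbours. C8-C9 drops to a single bond. The triple bond drawn for C7-N6 becomes a double bond in the product. The cyclopropyl ring is untouched on both sides of the arrow.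

For someone planning to use this ring closure, the open questions are plain ones. How high is the climb? Where on the path does the top lie? Does the ring close in a single event, or is there a stop on the way? And where do the two new bonds stand as the path is walked from the reactant end to the product end?

Two conventions are needed to read what comes next. On energies, barriers are counted from the complex of the two partners; unless something else is named they are given in electronic energy, in the gas phase, at B3LYP-D3(BJ)/def2-SVP. On bonding, bond orders are Wiberg bond orders in the IAO basis.

Start with the height. The calculation gives a barrier in electronic energy above the complex of the two partners at B3LYP-D3(BJ)/def2-SVP in the gas phase that comes to 11.1 kcal/mol. Recomputing the energy on the same geometries yields a barrier in electronic energy above the complex of the two partners at ωB97M-V/def2-TZVP//B3LYP-D3(BJ)/def2-SVP in the gas phase that comes to 13.3 kcal/mol.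

Next, the location of the top: the transition state comes at 28% of the stretch of the path in which the bonds change. By the computed bond orders, judged by how far the bond changes have come, the transition state is early. As to a stop on the way, the path runs in one stage.

Now walk past the top and look at the two contacts that are to become bonds, the carbon-carbon one at the methylene end and the nitrogen-carbon one at the substituted end. In the middle region, at 49% of the stretch of the path in which the bonds change the electronic energy at B3LYP-D3(BJ)/def2-SVP in the gas phase is 4.0 kcal/mol above the complex of the two partners, with C7-C8 at 1.97 Å (bond order 0.63), N1-C9 at 2.33 Å (0.40).

Each new bond also has its own marker on the path. For the carbon-carbon contact, C7-C8 reaches half of its change at 42% of the stretch of the path in which the bonds change. For the nitrogen-carbon contact, N1-C9 reaches half of its change at 56% of that stretch.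

What remains is the product end, where the thing to check is the state of the ring at both of its new junctions, along with the energy there: at 99% of the stretch of the path in which the bonds change the electronic energy at B3LYP-D3(BJ)/def2-SVP in the gas phase is 45.2 kcal/mol below the complex of the two partners, with C7-C8 at 1.52 Å (bond order 1.00), N1-C9 at 1.70 Å (0.86).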